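The drawing `CO[c:5]1o[cH:9][cH:7][cH:2]1.Fc1ccccc1C[CH:1]=[O:6]>>CO[C@:5]12O[C@H:9]([CH:7]=[CH:2]1)[C@H:1](Cc1ccccc1F)[O:6]2` puts a methoxy group on C5 of the furan ring, right beside the ring oxygen, and the other carbon next to that oxygen, C9, carries a hydrogen. The aldehyde carbon C1 holds one hydrogen and a methylene group, which leads to a benzene ring with fluorine on the position next to the point of attachment. The aldehyde oxygen is O6. In the product C5 bears three oxygens: the methoxy oxygen, the old ring oxygen and O6. The old ring oxygen now bridges C5 and C9.

As drawn, from left to right, this step is a hetero-Diels-Alder reaction of a diene with a heterodienophile.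

Two bonds form: C9-C1 and C5-O6. C1-O6 drops to a single bond, C9-C7 and C2-C5 drop to single bonds, and C7-C2 rises to a double bond. At the transition state the reacting atoms make a ring of six atoms, on the endo path.

The forecaster reasoned that the furan ring would resist giving up its special stabilisation. It reasoned that a simple aldehyde would be a weak partner, and that the methoxy group should help by pushing up the energy of the diene. The forecaster argued that the product would bear the same loss of ring stabilisation. It thought that two new sigma bonds in place of two pi bonds would pay some of that back, and that the three oxygens on C5 would stabilise one another. The forecaster concluded that a carbonyl partner should give back less than an alkene.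

Unless the sentence names something else, read every energy as electronic energy at ωB97M-V/def2-TZVP on geometries from B3LYP-D3(BJ)/def2-SVP in the gas phase and every barrier as measured from the separated molecules. The saddle point stands at a barrier of 13.0 kcal/mol in electronic energy above the separated molecules at ωB97M-V/def2-TZVP//B3LYP-D3(BJ)/def2-SVP in the gas phase. The blind forecast of 24.0 kcal/mol for the barrier in electronic energy above the separated molecules at ωB97M-V/def2-TZVP//B3LYP-D3(BJ)/def2-SVP in the gas phase came out 11.0 kcal/mol too high.

A second zero is the complex of the two partners. Counted that way, the step has a barrier of 17.5 kcal/mol in electronic energy above the complex of the two partners at ωB97M-V/def2-TZVP//B3LYP-D3(BJ)/def2-SVP in the gas phase. The two zeros can also be set apart at the geometry's own level. Counted from the complex of the two partners the barrier in electronic energy at B3LYP-D3(BJ)/def2-SVP in the gas phase is 7.7 kcal/mol higher than counted from the separated molecules. One caution: in a basis of this size each partner borrows the other's basis functions once the two are close, which lowers the complex and the transition state by a few kcal/mol against the separated molecules (basis-set superposition).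

Now the structures stay and the method changes. Keeping the structures of the saddle point and of the minima on both sides as B3LYP-D3(BJ)/def2-SVP gave them, the barrier in electronic energy above the separated molecules in the gas phase is 10.1 kcal/mol at B3LYP-D3(BJ)/def2-SVP, 12.8 kcal/mol at M06-2X/6-311+G(d,p), 6.9 kcal/mol at PBE0-D3(BJ)/def2-SVP, 15.6 kcal/mol at ωB97X-D/def2-TZVP and 13.0 kcal/mol at ωB97M-V/def2-TZVP. Method by method, going from B3LYP-D3(BJ)/def2-SVP to M06-2X/6-311+G(d,p)//B3LYP-D3(BJ)/def2-SVP, in electronic energy in the gas phase, raises the barrier, counted from the separated molecules, by 2.7 kcal/mol, while going from B3LYP-D3(BJ)/def2-SVP to ωB97X-D/def2-TZVP//B3LYP-D3(BJ)/def2-SVP, in electronic energy in the gas phase, raises the barrier, counted from the separated molecules, by 5.5 kcal/mol. In the other direction, going from B3LYP-D3(BJ)/def2-SVP to PBE0-D3(BJ)/def2-SVP//B3LYP-D3(BJ)/def2-SVP, in electronic energy in the gas phase, lowers the barrier, counted from the separated molecules, by 3.2 kcal/mol.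

Solvent comes last. At B3LYP-D3(BJ)/def2-SVP, in electronic energy, a conductor-like polarizable continuum model of acetonitrile in place of the gas phase raises the barrier, counted from the separated molecules, by 2.7 kcal/mol, and at B3LYP-D3(BJ)/def2-SVP, in electronic energy, the SMD (solvation model based on density) continuum model of acetonitrile in place of the gas phase raises the barrier, counted from the separated molecules, by 2.9 kcal/mol. With the other solvent, at B3LYP-D3(BJ)/def2-SVP, in electronic energy, a conductor-like polarizable continuum model of toluene in place of the gas phase raises the barrier, counted from the separated molecules, by 1.4 kcal/mol, and at B3LYP-D3(BJ)/def2-SVP, in electronic energy, the SMD (solvation model based on density) continuum model of toluene in place of the gas phase raises the barrier, counted from the separated molecules, by 1.5 kcal/mol.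

Last comes the product side. The blind forecast of -7.0 kcal/mol for the reaction energy in electronic energy between the separate, relaxed molecules of the two sides at ωB97M-V/def2-TZVP//B3LYP-D3(BJ)/def2-SVP in the gas phase came out 0.4 kcal/mol too high, which counts as a hit. The step shows a -7.4 kcal/mol reaction energy in electronic energy between the separate, relaxed molecules of the two sides at ωB97M-V/def2-TZVP//B3LYP-D3(BJ)/def2-SVP in the gas phase. The path itself has a -2.9 kcal/mol reaction energy in electronic energy between the minima at the two ends of the path at ωB97M-V/def2-TZVP//B3LYP-D3(BJ)/def2-SVP in the gas phase. The path also has a 4.3 kcal/mol reaction energy in electronic energy between the minima at the two ends of the path at B3LYP-D3(BJ)/def2-SVP in the gas phase.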